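Notes to self: start with the groups at the reacting atoms, as drawn in `CO[CH:2]=[C:1]=O.COC(=O)OC[CH:6]=[O:5]>>COC(=O)OC[C@@H:6]1[C@H:2](OC)[C:1](=O)[O:5]1`. The step drawn here, read from left to right, is a [2+2] cycloaddition of a ketene with a carbonyl compound to a beta-lactone.

The ketene here is methoxyketene. Its terminal carbon C2 carries a methoxy group and one hydrogen. C1 carries neither a hydrogen nor a carbon substituent: it has a double bond to C2 on one side and a double bond to the unlabelled ketene oxygen on the other.

The other molecule is an aldehyde. Its carbonyl carbon C6 carries one hydrogen and a methylene group, and its carbonyl oxygen is O5. That methylene is bonded to an oxygen of a methyl carbonate group, which puts the whole carbonate one methylene away from C6. None of the carbonate atoms has a label, and none of its bonds is on the list of changes.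

Two bonds form between the molecules. C2-C6 joins the methoxy-bearing carbon of the ketene to the aldehyde carbon. C1-O5 joins the central ketene carbon to the aldehyde oxygen. C2-C1 drops to a single bond, and C6-O5 drops to a single bond.

The product `COC(=O)OC[C@H:6]1[O:5][C:1](=O)[C@H:2]1OC` is drawn with a new four-membered ring. In that ring, C1 bears O5 and its carbonyl oxygen, C2 bears the methoxy group and one hydrogen, and C6 bears one hydrogen and the methylene arm with the carbonate. O5 now links C1 and C6, and C2 and C6 are both drawn as stereocentres.

On geometries from B3LYP-D3(BJ)/def2-SVP throughout: electronic energies in the gas phase, with barriers from the separated molecules. Between M06-2X/def2-TZVP and ωB97M-V/def2-TZVP this step's barrier moves by -1.0 kcal/mol: from 14.4 kcal/mol to 13.4 kcal/mol. Eight of ten of the 357 steps of its class computed alike show a move between -1.3 kcal/mol and 0.0 kcal/mol, with a median of -0.9 kcal/mol: this step lies inside that span. What to allow for on a next step of this class computed alike: 0.9 kcal/mol around the barrier at M06-2X/def2-TZVP with the class's median added, as in eight of ten or more of these steps. On this step itself 14.4 kcal/mol with the median added gives 13.5 kcal/mol, 0.1 kcal/mol from the 13.4 kcal/mol at ωB97M-V/def2-TZVP: within that allowance.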